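In `C[C:6](=[CH2:4])[C-:5](C1OCCO1)[N+:9](C)=[CH2:2]>>C[C:6]1=[C:5](C2OCCO2)[N:9](C)[CH2:2][CH2:4]1` one new bond has to be made, C2-C4, and no bond has to break outright. N9-C2 drops to a single bond, C6-C4 drops to a single bond, and C5-C6 rises to a double bond. The step drawn here, read from left to right, is a 1,5-electrocyclisation of a C-vinyl azomethine ylide. The product is a five-membered ring.

Both ends of the new bond are methylene carbons. C2 is bonded to N9, which is drawn with the formal positive charge and also carries a methyl group. C4 is bonded to C6, which carries the other methyl group. C5 links C6 to N9, is drawn with the formal negative charge and bears the dioxolane ring.

A chemist looking at this drawing has a few plain questions. How far apart are C2 and C4 at the transition state? How much of the new bond exists there, and what has become of the bonds around it? Does the charge on the two methylene ends change on the way? How high is the climb, and where does the step end?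

By bond order is meant the Wiberg bond order in the IAO basis, by charge the IAO charge, at B3LYP-D3(BJ)/def2-SVP. The optimised saddle point has a C2-C4 distance of 2.43 Å at the transition state, set against a C2-C4 distance of 1.54 Å at the product end of the path. The new bond there shows a C2-C4 bond order of 0.42 at the transition state, and C2-C4 stands at 31% of its change in bond order. Around it the calculation has an N9-C2 bond order of 1.32, a C6-C4 bond order of 1.44 and a C5-C6 bond order of 1.42. The saddle point is early, and the path runs in one stage.

For the methylene ends, the starting structure carries a charge of -0.28 e on C2 at the reactant end of the path and a charge of -0.37 e on C4. The saddle point carries a charge of -0.24 e on C2 at the transition state and a charge of -0.36 e on C4.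

Now the climb. Unless something else is named, barriers are counted from the minimum at the reactant end of the path and given in electronic energy, in the gas phase, at ωB97M-V/def2-TZVP//B3LYP-D3(BJ)/def2-SVP. The calculation gives a 6.4 kcal/mol barrier above the minimum at the reactant end of the path, in electronic energy at ωB97M-V/def2-TZVP//B3LYP-D3(BJ)/def2-SVP in the gas phase. The computed profile ends with a reaction energy of -49.3 kcal/mol between the minima at the two ends of the path, in electronic energy at ωB97M-V/def2-TZVP//B3LYP-D3(BJ)/def2-SVP in the gas phase.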